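Let us begin with what is drawn on the board. The azide `COC(=O)C[N:4]=[N+:5]=[N-:9]` carries the ester group on a methylene, and that methylene stands on N4. The alkyne `[CH:2]#[C:7]CC(F)(F)F` has a methylene on C7 bearing the trifluoromethyl group, and C2 carries a hydrogen. We write the whole step as `COC(=O)C[N:4]=[N+:5]=[N-:9].FC(F)(F)C[C:7]#[CH:2]>>COC(=O)C[n:4]1[n:5][n:9][cH:2][c:7]1CC(F)(F)F`. Two bonds form, N4-C7 and N9-C2, and a ring of five atoms closes.

Now we make the one change: the trifluoromethyl group gives way to an oxazol-2-yl ring, and the alkyne becomes `[CH:2]#[C:7]Cc1ncco1`. The changed group stands on that methylene: it touches no atom that gains a bond, and one saturated carbon lies between it and C7.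

What would we guess from this alone? The forecaster reasoned that the saturated link would carry the effect inductively. The forecaster reasoned that the trifluoromethyl group would pull density from the triple bond and make C2 a better site for attack by N9. It expected a weaker pull from the oxazol-2-yl ring through the same methylene. The forecaster expected close barriers because both groups sit one carbon removed from the reacting center. It expected the trifluoromethyl member to have the lower barrier.

The level is ωB97M-V/def2-TZVP//B3LYP-D3(BJ)/def2-SVP in the gas phase, the energies are given in electronic energy and a barrier is counted from the separated molecules, unless something else is named. Now the order of the two barriers. The blind forecast that the trifluoromethyl member would have the lower barrier does not hold: the barrier in electronic energy above the separated molecules at ωB97M-V/def2-TZVP//B3LYP-D3(BJ)/def2-SVP in the gas phase for the oxazol-2-yl member, 15.0 kcal/mol, is lower than that for the trifluoromethyl member, 19.3 kcal/mol. On the size of the gap, the blind forecast of 0.8 kcal/mol for the gap by which the trifluoromethyl member would lie below the other, both barriers taken in electronic energy above the separated molecules at ωB97M-V/def2-TZVP//B3LYP-D3(BJ)/def2-SVP in the gas phase, came out 5.1 kcal/mol too large. Stepping from the trifluoromethyl group to the oxazol-2-yl ring, the barrier in electronic energy above the separated molecules at ωB97M-V/def2-TZVP//B3LYP-D3(BJ)/def2-SVP in the gas phase of the oxazol-2-yl member lies 4.3 kcal/mol below that of the trifluoromethyl member.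

What do we find at the two transition states? The charges are IAO charges and the bond orders are of Wiberg's kind, in the IAO basis, at B3LYP-D3(BJ)/def2-SVP. The changed group hangs from the methylene on C7. We ask about N4-C7 and then N9-C2. N9-C2 and N4-C7 are about equally far along at the transition state of the trifluoromethyl member, and at the transition state of the oxazol-2-yl member, N9-C2 and N4-C7 are about equally far along. Setting the members side by side, the two members are about the same in the share of its change in bond order that N4-C7 has made, the share of its change in bond order that N9-C2 has made, the charge on N4, the charge on N9, the charge on C7 and the charge on C2, all at the transition state. As for the place on the path, the transition state is early in both members.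

The step ends in the triazoles `COC(=O)Cn1nncc1CC(F)(F)F` and `COC(=O)Cn1nncc1Cc1ncco1`. Comparing these ends with their starting molecules, the reaction energy in electronic energy between the separate, relaxed molecules of the two sides at ωB97M-V/def2-TZVP//B3LYP-D3(BJ)/def2-SVP in the gas phase for the trifluoromethyl member, -76.5 kcal/mol, is higher than that for the oxazol-2-yl member, -78.2 kcal/mol. We close by going back to the barriers, where the barrier in electronic energy above the separated molecules at B3LYP-D3(BJ)/def2-SVP in the gas phase for the oxazol-2-yl member, 7.8 kcal/mol, is lower than that for the trifluoromethyl member, 11.9 kcal/mol.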